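`CC(=O)[CH:6]=[N+:7]=[N-:5].COC(=O)C[C:8]#[CH:1]>>COC(=O)C[C:8]1=[CH:1][C@@H:6](C(C)=O)[N:7]=[N:5]1`

`[CH2:6]=[N+:7]=[N-:5].COC(=O)C[C:8]#[CH:1]>>COC(=O)C[C:8]1=[CH:1][CH2:6][N:7]=[N:5]1`

The pair shown is made of two reactions of a single class: each time, from left to right as drawn, a 1,3-dipolar cycloaddition of a diazo compound to an alkyne.

The acetyl member carries an acetyl group on C6 where the hydrogen member carries a hydrogen atom. On the left-hand side of each reaction stand two separate molecules. One is a diazo compound, with C6 doubly bonded to N7, N7 doubly bonded to N5, a positive formal charge on N7 and a negative one on N5. The other is an alkyne, the same in both members, with a triple bond between the terminal carbon C1 and C8, and C8 bears a methylene link to a methyl ester. On the right-hand side stands one molecule, with a ring of five atoms in the sequence C6, C1, C8, N5, N7. The bonds C6-C1 and N5-C8 are new on this side. C6-N7 drops to a single bond, and C1-C8 is a double bond in place of the triple bond. The formal charges on N7 and N5 are gone. The changed group stands on C6 on both sides: in the diazo compound on the carbon doubly bonded to N7, in the ring on the carbon between C1 and N7. C6 is an atom whose bonds change, and the group is attached to it directly.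

One definition serves both members: right-hand side less left-hand side, taken between the separate, relaxed molecules of the two sides; only the level changes; the reaction energies stay electronic and in the gas phase; reaction energies are ranked with their signs, the more negative being the lower, and not ranked at 1.0 kcal/mol or less apart; reactants and products keep the structures optimised at B3LYP-D3(BJ)/def2-SVP, at whichever level their energy is computed.

At B3LYP-D3(BJ)/def2-SVP the reaction energy of the acetyl member is -49.9 kcal/mol and that of the hydrogen member -57.9 kcal/mol; the difference comes to 8.0 kcal/mol, and the lower value belongs to the hydrogen member.

The acetyl member has a reaction energy of -52.2 kcal/mol at ωB97M-V/def2-TZVP, the hydrogen member one of -59.7 kcal/mol: a difference of 7.5 kcal/mol, and the hydrogen member lies lower.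

Run the hydrogen member's reaction forwards and the acetyl member's backwards, on paper: the energy of that exchange is the hydrogen member's reaction energy less the acetyl member's.

The acetyl member's reaction energy shifts by -2.3 kcal/mol between B3LYP-D3(BJ)/def2-SVP and ωB97M-V/def2-TZVP; the hydrogen member's shifts by -1.8 kcal/mol; the difference was -8.0 kcal/mol and becomes -7.5 kcal/mol: a change of 0.5 kcal/mol.

For this class the count runs over 566 pairs, which draw on 491 reactions: 0.5 kcal/mol is the median size of a difference's change, 2.5 kcal/mol that of a reaction energy's shift; in eight pairs out of ten the change is 1.4 kcal/mol or less; for the 448 pairs that can be ranked at B3LYP-D3(BJ)/def2-SVP, the ranking at ωB97M-V/def2-TZVP is the same in 405, reversed in 11 and too close to call in 32; this pair is one of the pairs counted for the class.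

For a pair of the class that was not counted, no correction is applied: the difference at B3LYP-D3(BJ)/def2-SVP is taken over at ωB97M-V/def2-TZVP, and eight times out of ten that misses by 1.4 kcal/mol or less; the lower member stays the lower in 405 of 448 pairs that can be ranked; one reaction energy alone shifts by 2.5 kcal/mol in the median, at least double the 0.5 kcal/mol of a difference; the counts compare one setting with the other and give no verdict on either level.

Held against that rule, this pair's difference changes by 0.5 kcal/mol, within the rule's 1.4 kcal/mol; at B3LYP-D3(BJ)/def2-SVP as at ωB97M-V/def2-TZVP, the lower reaction energy belongs to the hydrogen member.

How often such an estimate holds was counted on some computed cases of the class; for further cases it may hold less often.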